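I start with what is drawn. The reactant is `C1CC1[C:9]([CH2:3][CH2:5][CH:1]=[CH2:8])=[CH2:6]`. A three-membered carbon ring hangs on C9. C9 also carries a double bond to the methylene end C6 and a single bond to the methylene C3. C3 is joined to C5, another methylene. C5 is joined to C1, and C1 holds the terminal double bond to C8. That is a chain of six reacting carbons with a double bond at each end.

Now the change. I write it out whole: `C1CC1[C:9]([CH2:3][CH2:5][CH:1]=[CH2:8])=[CH2:6]>>C1CC1[C:9](=[CH2:3])[CH2:6][CH2:8][CH:1]=[CH2:5]`. C8-C6 forms. C5-C3 breaks. C3-C9 rises to a double bond, and C1-C5 rises to a double bond. C9-C6 drops to a single bond, and C8-C1 drops to a single bond. I compare the two sides without labels, and they are the same compound, `C=CCCC(=C)C1CC1`. The cyclopropyl group stays on C9 throughout.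

Where is the fork, then? The bonds are the same on both paths. The six reacting atoms form a ring at the transition state, and that ring comes in two shapes. One path goes by the name boat, the other by the name chair. I keep those names.

Before any number, the view from the structures alone. The forecaster reasoned that identical start and end would leave the comparison to the shape of the six-atom array and to how the cyclopropyl group rides on it. It reasoned that the chair would stagger the two three-carbon fragments and would avoid eclipsed carbon-hydrogen bonds along the forming and breaking bonds. The boat was thought to bring C9 and C1 close to one another, with a repulsion that would add to its energy. The forecaster judged that the cyclopropyl group would help C9 about equally in either shape. It expected that the chair path would have the lower barrier, by the customary margin for the unsubstituted chain.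

I need energies now, and their convention comes with them: the level is ωB97M-V/def2-TZVP//B3LYP-D3(BJ)/def2-SVP in the gas phase and the energies are given in electronic energy, unless something else is named; a barrier is counted from the reactant at its lowest located minimum. On which shape comes out beneath the other, the blind forecast that the chair path would have the lower barrier holds: the barrier in electronic energy above the reactant at its lowest located minimum at ωB97M-V/def2-TZVP//B3LYP-D3(BJ)/def2-SVP in the gas phase on the boat path, 44.9 kcal/mol, is higher than that on the chair path, 37.5 kcal/mol. As to the size of the gap: the blind forecast of 7.0 kcal/mol for the gap by which the chair path would lie below the other, both barriers taken in electronic energy above the reactant at its lowest located minimum at ωB97M-V/def2-TZVP//B3LYP-D3(BJ)/def2-SVP in the gas phase, came out 0.4 kcal/mol too small, which counts as a hit.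

I commit to the verdict and move on. In the calculation, the barrier in electronic energy above the reactant at its lowest located minimum at ωB97M-V/def2-TZVP//B3LYP-D3(BJ)/def2-SVP in the gas phase of the chair path lies 7.4 kcal/mol below that of the boat path. By that count the chair path is favoured over the boat path, of the paths computed.

Next I check that the two ends really sit level. The computed result is that the reaction energy in electronic energy between the separate, relaxed molecules of the two sides at ωB97M-V/def2-TZVP//B3LYP-D3(BJ)/def2-SVP in the gas phase on the boat path, 0.0 kcal/mol, and that on the chair path, -0.2 kcal/mol, are about the same.

Now the saddle points themselves. I take the boat and look at its two changing sigma bonds: C8-C6 at the boat transition state, 2.19 Å, and C5-C3, 2.17 Å, are about the same. I take the chair and ask the same of it: C8-C6 at the chair transition state, 2.05 Å, and C5-C3, 2.05 Å, are about the same. On position along the path, the transition state is central in both paths.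

What do the two shapes share electronically? A word on definitions: the bond orders are of Wiberg's kind, in the IAO basis and the charges are IAO charges, at B3LYP-D3(BJ)/def2-SVP. With that fixed, the two paths are about the same in the charge on C8, the charge on C5, the charge on C3 and the charge on C6, all at the transition state. I spend nothing further on charges.

What differs, then? I set the paths side by side, one bond at a time. For the bond that forms, C8-C6 at the boat transition state, 2.19 Å, is longer than that bond at the chair transition state, 2.05 Å. For the bond that breaks, C5-C3 at the chair transition state, 2.05 Å, is shorter than that bond at the boat transition state, 2.17 Å.

I also look at the geometry's own level, to see the same pair of barriers there: the barrier in electronic energy above the reactant at its lowest located minimum at B3LYP-D3(BJ)/def2-SVP in the gas phase on the chair path, 32.3 kcal/mol, is lower than that on the boat path, 38.6 kcal/mol.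

One question is left. Does the C5-C3 distance at the transition state go along with the barrier here?

In this pair the lower barrier in electronic energy above the reactant at its lowest located minimum at ωB97M-V/def2-TZVP//B3LYP-D3(BJ)/def2-SVP in the gas phase goes with the shorter C5-C3 distance at the transition state.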